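Which bonds have to be made and which are lost, atom by atom, in `F[C:7]([CH:8]=[CH2:3])=[CH2:4].O=C[C:2](Br)=[CH2:5]>>O=C[C@@:2]1(Br)[CH2:3][CH:8]=[C:7](F)[CH2:4][CH2:5]1`?

The step drawn here, read from left to right, is a Diels-Alder reaction.

Two new bonds are needed, C3-C2 and C4-C5, and each joins a carbon of one molecule to a carbon of the other. On the losing side, C3-C8 drops to a single bond, C7-C4 drops to a single bond, and C2-C5 drops to a single bond. C8-C7 rises to a double bond.

Now the molecules that carry these bonds. The first reactant is a chain of four carbons, read C3, C8, C7, C4. C3 and C4 are its methylene ends, C8 bears one hydrogen, and C7 bears a fluorine. The second reactant is an aldehyde: its methylene end C5 is doubly bonded to C2, and C2 also bears a bromine and the formyl group.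

The product is one molecule with a six-membered ring of carbons, running C2, C3, C8, C7, C4, C5 and back to C2. C3, C4 and C5 are methylene groups of that ring. C2 is a stereocentre, drawn with one defined configuration, and it is bonded to C3, C5, the bromine and the formyl carbon.

Both levels are run on one set of geometries, from B3LYP-D3(BJ)/def2-SVP; the comparison is of electronic energies in the gas phase; reaction energies are differences between the separate, relaxed molecules of the two sides.

This step's reaction energy is -48.7 kcal/mol at B3LYP-D3(BJ)/def2-SVP and -41.1 kcal/mol at B3LYP-D3(BJ)/def2-TZVP: a shift of +7.6 kcal/mol.

Within the class, over 4,069 counted steps, the median shift is +7.6 kcal/mol, with eight of ten between +5.0 kcal/mol and +8.9 kcal/mol; this step, one of those counted, lies inside that span.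

With a further step of this class in hand, its reaction energy at B3LYP-D3(BJ)/def2-SVP plus 7.6 kcal/mol stands for the one at B3LYP-D3(BJ)/def2-TZVP, give or take 2.6 kcal/mol (how far that span reaches from its median); the margin tells how well the one level can stand in for the other in this class, not how accurate either is.

On this step -48.7 kcal/mol plus 7.6 kcal/mol gives -41.1 kcal/mol, which is the value computed at B3LYP-D3(BJ)/def2-TZVP to the tenth.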